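The forecaster thought of charges before anything else on seeing this drawing: `[O-:2][C@@](OCC(F)(F)F)([NH2+:1]CCC)c1[nH]c([nH]c(c1F)=O)=O.[nH:10]1[c:4](cccc1)=[O:8]>>FC(F)(CO[C@]([OH:2])([NH:1]CCC)c1c(c([nH]c(=O)[nH]1)=O)F)F.c1ccc[n:10][c:4]1[OH:8]`. What happens here is a proton relay by way of 2-pyridone that turns a zwitterionic tetrahedral adduct into the neutral form. Let us read the drawing together. In the substrate N1 carries a positive formal charge and O2 a negative one, and both are bonded to the same carbon. In the pyridone H10 is bonded to N10, and O8 is double-bonded to C4. O2-H10 and H1-O8 form; N1-H1 and N10-H10 break.

The forecaster reasoned that separated charges would be very costly in the gas phase. It expected the trifluoroethoxy group and the fluorinated ring to temper the basicity of O2, but it judged O2 a strong base and N1-H1 a strong acid. Neutralising both charges should make the step strongly downhill. The forecaster concluded that the reactants should lie in a shallow well with only a short climb above them. As for the two protons, the forecaster judged O2 the most demanding partner. It expected H10 to sit largely on O2 at the saddle point. The pyridone should then take on anionic character at O8, and that should raise the basicity of O8 and pull on H1. The forecaster assumed that O8 would be a weak base until then, so H1-O8 should remain clearly stretched at the transition state.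

With those expectations on the board, we turn to the calculation. The neural network potential OrbMol v2 yielded the energies and structures. Barriers start from the path's first minimum, as gas-phase electronic energy, if nothing else is said; at the start of the path the molecules lie together as a single complex. How high is the climb? It comes out as a 6.1 kcal/mol barrier. The blind forecast of 3.0 kcal/mol for the barrier turned out 3.1 kcal/mol too low. Next comes a reaction energy of -1.4 kcal/mol from one end of the path to the other, with the products together as one complex. At this level, and from complex to complex, the step is less downhill than the forecaster expected. The path was followed from a single initial conformer.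

Now we take the two bonds that break. The reactants have N1-H1 of length 1.05 Å in the path's first minimum and N10-H10 measuring 1.04 Å at the path's start. N10-H10 at the saddle, 1.15 Å, is shorter than N1-H1, 1.36 Å. The Wiberg bond orders were computed with GFN2-xTB. The saddle point carries an N1-H1 bond order of 0.36 at the transition state and an N10-H10 bond order of 0.61. On the pyridone ring we find an O8-C4 bond order of 1.30.

We turn to the two bonds that form. The product carries O2-H10 at 1.00 Å in the path's last minimum. The saddle point has an O2-H10 bond order of 0.27 at the saddle point and O2-H10 measuring 1.35 Å in the transition structure. The forecast of 1.12 Å for O2-H10 lay 0.23 Å too short. Over at the pyridone oxygen, the product has an H1-O8 distance of 1.00 Å at the product end. The saddle point shows an H1-O8 bond order of 0.50 at the saddle and H1-O8 measuring 1.16 Å at the saddle point. The guess of 1.35 Å for H1-O8 lay 0.19 Å too long. The potential mimics ωB97M-V with def2-TZVPD. A correction fitted to DFT on related steps lowered the energy of the saddle point by three tenths of a kcal/mol.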